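`Nc1ncc[cH:4][n:7]1`

Two bonds carry the whole of this case: C4-H4 breaks and N7-H4 forms. The reactant `Nc1ncc[cH:4][n:7]1` is a six-membered ring with two ring nitrogens and an amino group on the carbon between them. C4 is a ring carbon that bears H4, and N7 is the ring nitrogen bonded directly to it. In the product `Nc1ncc[c-:4][nH+:7]1` the hydrogen stands on N7, which is drawn with a positive formal charge, while C4 is left with no hydrogen and a negative formal charge. The step is thus the shift of one hydrogen between two neighbouring ring atoms; the amino group and the remaining ring atoms are drawn alike on both sides, and the molecule as a whole stays neutral.

The saddle point of this shift, and the minima at the two ends of the path, were optimised at B3LYP-D3(BJ)/def2-SVP in the gas phase. Every other level discussed below is a single point on those same structures. What is shown is therefore limited to these levels and this one saddle point.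

How high is the barrier for moving H4 from C4 to N7? What does the charge-separated product cost against the reactant? And how far does each number depend on the level at which the energy is evaluated? A convention is needed here: what follows is electronic energy at B3LYP-D3(BJ)/def2-SVP in the gas phase wherever nothing else is named, with each barrier counted from the minimum at the reactant end of the path.

At the geometry's own level, the hydrogen shift has an 88.4 kcal/mol barrier in electronic energy above the minimum at the reactant end of the path at B3LYP-D3(BJ)/def2-SVP in the gas phase. The accompanying quantity for the product is a reaction energy in electronic energy between the minima at the two ends of the path at B3LYP-D3(BJ)/def2-SVP in the gas phase that comes to 46.3 kcal/mol.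

The same functional and basis set taken with the dispersion term left off come next. For the shift of H4 the calculation gives an 88.2 kcal/mol barrier in electronic energy above the minimum at the reactant end of the path at B3LYP/def2-SVP//B3LYP-D3(BJ)/def2-SVP in the gas phase. Set against the starting value, in electronic energy in the gas phase, the change from B3LYP-D3(BJ)/def2-SVP to B3LYP/def2-SVP//B3LYP-D3(BJ)/def2-SVP moves the barrier, counted from the minimum at the reactant end of the path, by 0.2 kcal/mol, which counts as about the same. Between reactant and product there is a reaction energy in electronic energy between the minima at the two ends of the path at B3LYP/def2-SVP//B3LYP-D3(BJ)/def2-SVP in the gas phase that comes to 46.4 kcal/mol.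

The two remaining levels are single points of another name. One of them yields an 88.7 kcal/mol barrier in electronic energy above the minimum at the reactant end of the path at M06-2X/def2-TZVP//B3LYP-D3(BJ)/def2-SVP in the gas phase. As for the difference, in electronic energy in the gas phase, the change from B3LYP-D3(BJ)/def2-SVP to M06-2X/def2-TZVP//B3LYP-D3(BJ)/def2-SVP moves the barrier, counted from the minimum at the reactant end of the path, by 0.2 kcal/mol, which counts as about the same. The product is placed by a reaction energy in electronic energy between the minima at the two ends of the path at M06-2X/def2-TZVP//B3LYP-D3(BJ)/def2-SVP in the gas phase that comes to 45.5 kcal/mol.

The other single point assigns to the step an 88.3 kcal/mol barrier in electronic energy above the minimum at the reactant end of the path at ωB97M-V/def2-TZVP//B3LYP-D3(BJ)/def2-SVP in the gas phase. Here in electronic energy in the gas phase, the change from B3LYP-D3(BJ)/def2-SVP to ωB97M-V/def2-TZVP//B3LYP-D3(BJ)/def2-SVP moves the barrier, counted from the minimum at the reactant end of the path, by 0.1 kcal/mol, which counts as about the same. For the two ends of the path the computed result is a reaction energy in electronic energy between the minima at the two ends of the path at ωB97M-V/def2-TZVP//B3LYP-D3(BJ)/def2-SVP in the gas phase that comes to 44.6 kcal/mol.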